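I begin at the reactant end, where every bond still stands as drawn. The whole step is drawn as `[CH3:1][OH:6].CCC[CH:5]=[O:4]>>[CH2:1]=[O:6].CCC[CH2:5][OH:4]`. As drawn, from left to right, this step is an uncatalysed transfer of two hydrogens from an alcohol to a carbonyl group.

I take the left side apart. One molecule is the alcohol `[CH3:1][OH:6]`. It has one carbon, C1, and one oxygen, O6. H1 sits on C1. H6 sits on O6. C1 also carries two further hydrogens, and these stand outside the change. The other molecule is `CCC[CH:5]=[O:4]`. Its carbonyl group is C5 doubly bonded to O4, and C5 carries a chain of three carbons.

Now the right side. `[CH2:1]=[O:6]` keeps C1 and O6 and has neither H1 nor H6. `CCC[CH2:5][OH:4]` holds C5 and O4, with the former H1 now on C5 and the former H6 now on O4. I count what that demands. Two bonds form: H1-C5 and H6-O4. Two bonds break: H1-C1 and O6-H6. Each of these two hydrogens has to cross from one molecule to the other. Then I read the heavy atoms. C1-O6 rises to a double bond. C5-O4 drops to a single bond. The chain on C5 takes part in none of these changes, so I watch six atoms and leave the chain aside.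

Now I need numbers, and I fix what they mean. Unless something else is named, an energy here is an electronic energy at B3LYP-D3(BJ)/def2-SVP in the gas phase, and a barrier is counted from the complex of the two partners. Also, charges are IAO charges and bond orders are Wiberg bond orders in the IAO basis.

I pick out H1 and H6 and ask the plain thing. Where do they stand on the climb? 25% into the stretch of the path in which the bonds change, the electronic energy at B3LYP-D3(BJ)/def2-SVP in the gas phase stands at 19.2 kcal/mol above the complex of the two partners; H1-C5 is 1.70 Å long (bond order 0.11), H6-O4 is 1.48 Å long (0.16), H1-C1 is 1.12 Å long (0.84), O6-H6 is 0.99 Å long (0.71).

Next I go to the top of the path. Where does the transition state lie? The transition state comes at 49% of the stretch of the path in which the bonds change. How high is it? The calculation gives a 33.1 kcal/mol barrier in electronic energy above the complex of the two partners at B3LYP-D3(BJ)/def2-SVP in the gas phase. Right beside it stands a 37.5 kcal/mol barrier in electronic energy above the complex of the two partners at ωB97M-V/def2-TZVP//B3LYP-D3(BJ)/def2-SVP in the gas phase. How far have the bond changes come at that saddle point? Judged by how far the bond changes have come at the transition state, 51% on average (under 40% early, over 60% late), the transition state is central; the per cent of the stretch says where it lies on the way, which is another measure. I write down one plain statement and commit to it: along the path the bonds change in one stage.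

Then I cross to the far side of the saddle point. What do H1-C5 and H6-O4 look like down that side of the path? 99% into the stretch of the path in which the bonds change, the electronic energy at B3LYP-D3(BJ)/def2-SVP in the gas phase stands at 16.1 kcal/mol above the complex of the two partners; H1-C5 is 1.12 Å long (bond order 0.88), H6-O4 is 0.98 Å long (0.79), H1-C1 is 1.93 Å long (0.06), O6-H6 is 1.71 Å long (0.08). The point at 99% of that stretch is not the path's end: its energy stands 7.1 kcal/mol above the minimum at the product end of the path. The calculation puts the whole step at a reaction energy in electronic energy between the minima at the two ends of the path at B3LYP-D3(BJ)/def2-SVP in the gas phase that comes to 9.0 kcal/mol.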